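`O=C(C(F)(F)F)[C@@H:6]1[CH2:7][C@@H:2]2[CH:4]=[CH:5][C@H:11]1[CH:1]=[CH:8]2`

The bonds to look for, by their labels, are C2-C7, C11-C6 and C6-C7 in `O=C(C(F)(F)F)[C@@H:6]1[CH2:7][C@@H:2]2[CH:4]=[CH:5][C@H:11]1[CH:1]=[CH:8]2>>O=C(C(F)(F)F)[CH:6]=[CH2:7].[cH:2]1[cH:4][cH:5][cH:11][cH:1][cH:8]1`. As drawn, from left to right, this step is a retro-Diels-Alder loss of an alkene from a bicyclooctadiene to an arene. The reactant is a bicyclic ketone with C2 and C11 as its two bridgeheads, joined by three bridges of two carbons each. The bridge of C6 and C7 is saturated, and the other two bridges, C4-C5 and C1-C8, are each drawn as a carbon-carbon double bond. C2-C7 and C11-C6 break, and both are single bonds from a bridgehead into the saturated bridge. C6-C7 rises to a double bond. C6 and C7 end up in the vinyl ketone, with C7 as its methylene end. C6 carries one hydrogen and the carbonyl carbon of a trifluoroacetyl group, C7 carries two hydrogens, and C2 and C11 carry one hydrogen each. The other product is benzene, whose ring is made of C2, C4, C5, C11, C1 and C8. In that ring C2-C4, C2-C8, C5-C11 and C11-C1, all drawn single in the reactant, gain double-bond character. C4-C5 and C1-C8, drawn double in the reactant, are the remaining two bonds of the ring. All energies are electronic energies in the gas phase; reaction energies are differences between the separate, relaxed molecules of the two sides; one set of geometries, optimised at B3LYP-D3(BJ)/def2-SVP, serves both levels. At B3LYP-D3(BJ)/def2-SVP this step's reaction energy is -5.1 kcal/mol; at ωB97M-V/def2-TZVP it is -0.7 kcal/mol, a shift of +4.4 kcal/mol. For this class (149 counted steps), the median shift is +3.6 kcal/mol, with eight of ten between +2.4 kcal/mol and +5.3 kcal/mol; among those counted, this step lies inside that span. Given a further step of the class, the reaction energy at ωB97M-V/def2-TZVP is estimated as the one at B3LYP-D3(BJ)/def2-SVP plus 3.6 kcal/mol; the margin is 1.7 kcal/mol, that span's farthest reach from its median; such a margin covers the move from one level to the other and says nothing of the error left at the second. This step by the rule: -5.1 kcal/mol plus 3.6 kcal/mol comes to -1.5 kcal/mol, against -0.7 kcal/mol at ωB97M-V/def2-TZVP, 0.8 kcal/mol away, inside the margin.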